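On seeing the two structures, the forecaster thought of a cycloaddition of a diazo group across a triple bond, with both new bonds expected to close within one event. The drawn structures set out the task. Partner A is `COC(=O)[CH:4]=[N+:6]=[N-:7]`, which bears C4, N6 and N7, and partner B is `[CH:2]#[C:5]C(F)(F)F`, which bears C2 and C5. In the product `COC(=O)[C@@H:4]1[N:6]=[N:7][CH:2]=[C:5]1C(F)(F)F` the atoms C4, N6, N7, C2 and C5 make up a ring of five, so C4-C5 forms and N7-C2 forms. C4 bears the ester group and C5 bears the trifluoromethyl group.

The forecaster reasoned that the ester group should pull down the filled frontier orbital of the diazo compound, and it reasoned that the trifluoromethyl group should pull down the empty orbital of the alkyne more strongly. The leading interaction was therefore expected to be donation from the diazo compound to the alkyne. The forecaster judged that the electronic part of the barrier should then be small, but it thought that bringing two free molecules into one would add a cost in free energy. On the geometry, the forecaster argued that donation from the diazo carbon should leave the carbon-carbon contact tighter than the nitrogen-carbon contact at the saddle point. The forecaster also thought that the trifluoromethyl group would stretch the carbon-carbon contact somewhat. As to position, the forecaster reasoned that the energy released should put the saddle point ahead of the midpoint, yet it pictured both bonds as clearly engaged and so it guessed a central transition state.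

The located saddle point has the reacting atoms in a ring of five atoms, with the ester carbonyl group s-cis to the C4-N6 double bond, and it carries a single imaginary frequency of 445i cm-1. The carbon-carbon contact comes into view with C4-C5 at 2.23 Å at the transition state, against C4-C5 at 1.49 Å at the product end of the path. For this distance, the blind forecast of 2.25 Å for C4-C5 at the transition state came out 0.02 Å too long, which counts as a hit. The optimised structure then has N7-C2 at 2.26 Å, set beside N7-C2 at 1.43 Å at the product end of the path. The blind forecast of 2.45 Å for N7-C2 at the transition state came out 0.19 Å too long.

How the electrons have moved by this point needs a convention: bond orders are Wiberg bond orders in the IAO basis and charges are IAO charges, at B3LYP-D3(BJ)/def2-SVP. The frontier orbitals of the separate partners can be set side by side, and the gap from the HOMO of partner A to the LUMO of partner B at B3LYP-D3(BJ)/def2-SVP, 6.5 eV, is smaller than the gap from the HOMO of partner B to the LUMO of partner A at B3LYP-D3(BJ)/def2-SVP, 6.9 eV. In the charges of the fragments, partner A has given up 0.13 e of charge at the transition state. At the atoms of the new bonds the analysis gives a C4-C5 bond order of 0.30 at the transition state and an N7-C2 bond order of 0.29. Within the old multiple bonds it finds a C4-N6 bond order of 1.27, an N6-N7 bond order of 2.33 and a C5-C2 bond order of 2.53. Expressed as progress, the two forming bonds have made 28% of their change in bond order on average, and the structure shows a synchronicity of 0.92 at the transition state. The path has a single stage. Regarding where the saddle point lies along the way, the blind forecast that the transition state would be central does not hold: this is an early transition state.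

The heights remain. Throughout, energies are given in free energy (harmonic, 1 atm) at PBE0-D3(BJ)/def2-TZVP//B3LYP-D3(BJ)/def2-SVP in the gas phase, unless something else is named, and a barrier is counted from the separated molecules. Ring formation comes with a -37.0 kcal/mol reaction energy in free energy (harmonic, 1 atm) between the separate, relaxed molecules of the two sides at PBE0-D3(BJ)/def2-TZVP//B3LYP-D3(BJ)/def2-SVP in the gas phase. The climb to the saddle point amounts to a 26.6 kcal/mol barrier in free energy (harmonic, 1 atm) above the separated molecules at PBE0-D3(BJ)/def2-TZVP//B3LYP-D3(BJ)/def2-SVP in the gas phase. Against that figure, the blind forecast of 24.0 kcal/mol for the barrier in free energy (harmonic, 1 atm) above the separated molecules at PBE0-D3(BJ)/def2-TZVP//B3LYP-D3(BJ)/def2-SVP in the gas phase came out 2.6 kcal/mol too low.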